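What has to happen to the bonds before any number is worth asking for? In `C[CH:1](C)[C:2](=[O:3])[C:10](N)(O)[OH:8]` three bonds break: O8-H8, C10-C2 and C1-H1. Two bonds form: O3-H8 and C2-H1. Read from the drawn structures, H8 passes from the hydroxyl oxygen O8 to the carbonyl oxygen O3, and H1 passes from C1 to its neighbour C2. The carbon C10, which carries the amino group and two hydroxyl groups, separates from C2. C10-O8 rises to a double bond, C1-C2 rises to a double bond, and C2-O3 drops to a single bond. The products are `NC(=O)O` and `CC(C)=CO`.

Where do the geometries come from? The saddle point and the minima on both sides of it were optimised at B3LYP-D3(BJ)/def2-SVP in the gas phase; every other level enters as a single point on those structures.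

Three questions are open. What does the dispersion term do to the height of this saddle point? What does going to M06-2X/def2-TZVP do to it? And what is released or consumed between the two ends of the path? Before any answer, the convention must be fixed: what follows is electronic energy at B3LYP-D3(BJ)/def2-SVP in the gas phase wherever nothing else is named, with each barrier counted from the minimum at the reactant end of the path.

Take the dispersion term to begin with: at B3LYP-D3(BJ)/def2-SVP, in electronic energy, the D3(BJ) dispersion term moves the barrier, counted from the minimum at the reactant end of the path, by 0.2 kcal/mol, which counts as about the same.

Then comes the change of level: set against B3LYP-D3(BJ)/def2-SVP, M06-2X/def2-TZVP//B3LYP-D3(BJ)/def2-SVP raises the barrier, counted from the minimum at the reactant end of the path, by 3.8 kcal/mol, both in electronic energy in the gas phase.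

With the shifts stated, the barriers themselves can be set out: on the geometries optimised at B3LYP-D3(BJ)/def2-SVP, the saddle point's and those of the minima on both sides, the barrier in electronic energy above the minimum at the reactant end of the path in the gas phase comes to 60.6 kcal/mol at B3LYP-D3(BJ)/def2-SVP, 60.7 kcal/mol at B3LYP/def2-SVP and 64.3 kcal/mol at M06-2X/def2-TZVP.

That leaves the energy between the two minima, which is a separate quantity and needs its own figures. The optimisation level yields a -15.7 kcal/mol reaction energy in electronic energy between the minima at the two ends of the path at B3LYP-D3(BJ)/def2-SVP in the gas phase. With the dispersion term left out, the calculation has a -19.0 kcal/mol reaction energy in electronic energy between the minima at the two ends of the path at B3LYP/def2-SVP//B3LYP-D3(BJ)/def2-SVP in the gas phase. The remaining single point returns a -11.2 kcal/mol reaction energy in electronic energy between the minima at the two ends of the path at M06-2X/def2-TZVP//B3LYP-D3(BJ)/def2-SVP in the gas phase.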